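`O=[N+]([O-])c1cccc(S[C:5]([O:8][CH2:4][CH:1]=[CH2:3])=[S:6])c1`

A: The ring to watch runs through S6, C5, O8, C4, C1 and C3, six atoms in all, in `O=[N+]([O-])c1cccc(S[C:5]([O:8][CH2:4][CH:1]=[CH2:3])=[S:6])c1>>O=[N+]([O-])c1cccc(S[C:5](=[O:8])[S:6][CH2:3][CH:1]=[CH2:4])c1`.

B: What has to change inside that ring?

A: As drawn, from left to right, this step is a concerted [3,3] rearrangement of an O-allylic thiono compound to the S-allylic thiolo compound. S6-C3 forms and O8-C4 breaks. Around them, C5-O8 rises to a double bond, S6-C5 drops to a single bond, C4-C1 rises to a double bond and C1-C3 drops to a single bond.

B: What sits on the reacting atoms?

A: C5 also carries a second sulfur, which stays outside the ring and holds a benzene ring with a nitro group in the meta position. C4 and C3 each bear two hydrogens, and C1 bears one.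

B: How long are the two key bonds at the saddle point, and what shape does the ring take?

A: The optimised structure has lengths of 2.70 Å for S6-C3 and 1.91 Å for O8-C4 at the transition state, and its shape is a chair. The ends of the path hold O8-C4 at 1.45 Å at the reactant end of the path and S6-C3 at 1.85 Å at the product end of the path. The charges are IAO charges and the bond orders are of Wiberg's kind, in the IAO basis, at B3LYP-D3(BJ)/def2-SVP.

B: Then how far has each bond come?

A: S6-C3 stands at 25% of its change in bond order at the transition state, while O8-C4 stands at 52% of its change in bond order. In the calculation, the two forming and breaking bonds have made 39% of their change in bond order on average.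

B: Which of the two moves first, and does the path pass through an intermediate?

A: Along the path O8-C4 changes before S6-C3, and along the path the bonds change in one stage.

B: What happens to the charge on the oxygen as it parts from C4?

A: The path takes us from O8 with a charge of -0.32 e at the reactant end of the path to O8 with a charge of -0.38 e at the transition state.

B: Where does the saddle point lie between the two ends?

A: This is an early transition state.

B: And how high is the climb?

A: Unless something else is named, an energy here is an electronic energy at ωB97M-V/def2-TZVP on geometries from B3LYP-D3(BJ)/def2-SVP in the gas phase, and a barrier is counted from the reactant at its lowest located minimum. The calculation gives a 28.3 kcal/mol barrier in electronic energy above the reactant at its lowest located minimum at ωB97M-V/def2-TZVP//B3LYP-D3(BJ)/def2-SVP in the gas phase.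

B: What does a continuum of acetonitrile do to it?

A: Going from the gas phase to the SMD (solvation model based on density) continuum model of acetonitrile at B3LYP-D3(BJ)/def2-SVP, in electronic energy, lowers the barrier, counted from the reactant at its lowest located minimum, by 2.6 kcal/mol.

B: Where does the step end?

A: It closes with a reaction energy in electronic energy between the separate, relaxed molecules of the two sides at ωB97M-V/def2-TZVP//B3LYP-D3(BJ)/def2-SVP in the gas phase that comes to -14.9 kcal/mol.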